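One bond has to be made and two have to be broken in `COC(=O)CC(=O)[N:5]=[S@:4](C)[CH:6](C)[CH3:7]>>COC(=O)CC(=O)[NH:5][S:4]C.C[CH:6]=[CH2:7]`: H7-N5 forms, H7-C7 breaks and C6-S4 breaks. The step drawn here, read from left to right, is a syn elimination of a sulfilimine over five centres, the nitrogen taking the beta hydrogen, giving an alkene and a sulfenamide.

Start at the left of the drawing. A methyl ester leads through a methylene carbon to a carbonyl carbon, and that carbonyl carbon is bonded to N5. N5 is doubly bonded to S4. S4 carries two carbon groups: a methyl group, which stays on it through the step, and an isopropyl group attached through C6. C6 holds a methyl group of its own, which also stays, and C7, the second methyl carbon of the isopropyl group. H7 is one of the hydrogens on C7.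

On the right of the drawing there are two molecules. In the sulfenamide, N5 bears the former H7 and remains bonded to S4, but N5-S4 drops to a single bond. The alkene holds C6 and C7, and C7-C6 rises to a double bond. The ester end comes through unchanged as drawn.

The drawing leaves open where the top of the climb lies, how the changes are spaced along the path and how high that top stands. The setting, unless another is named: electronic energy, B3LYP-D3(BJ)/def2-SVP, the gas phase, with a barrier measured from the minimum at the reactant end of the path. By bond order is meant the Wiberg bond order in the IAO basis. The path runs in one stage.

To follow the path, keep an eye on H7 between C7 and N5, and on C6-S4. 49% into the stretch of the path in which the bonds change, the electronic energy at B3LYP-D3(BJ)/def2-SVP in the gas phase stands at 18.7 kcal/mol above the minimum at the reactant end of the path; H7-N5 is 1.66 Å long (bond order 0.18), H7-C7 is 1.15 Å long (0.74), C6-S4 is 2.34 Å long (0.58).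

Now for the two bonds at H7. Do H7-C7 and H7-N5 change one after the other, or together? Along the path H7-C7 and H7-N5 change together.

Where on this stretch does the transition state lie? The transition state lies at 61% of the stretch of the path in which the bonds change.

How do H7-C7 and H7-N5 stand at that point? At the transition state, H7-C7 and H7-N5 are about equally far along.

And how far have all three bonds come there? The three forming and breaking bonds have made 45% of their change in bond order at the transition state, on average: by that measure (under 40% early, over 60% late) it is central; where it lies on the way, in per cent of the stretch, is another measure.

How high does the transition state stand? The calculation gives a barrier that comes to 20.6 kcal/mol in electronic energy above the minimum at the reactant end of the path at B3LYP-D3(BJ)/def2-SVP in the gas phase. Beside it stands a barrier that comes to 32.6 kcal/mol in electronic energy above the minimum at the reactant end of the path at ωB97M-V/def2-TZVP//B3LYP-D3(BJ)/def2-SVP in the gas phase.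

Further on, the atoms to look at are N5 and H7, then C6 and S4. 75% into the stretch of the path in which the bonds change, the electronic energy at B3LYP-D3(BJ)/def2-SVP in the gas phase stands at 8.5 kcal/mol above the minimum at the reactant end of the path; H7-N5 is 1.05 Å long (bond order 0.77), H7-C7 is 1.74 Å long (0.12), C6-S4 is 2.52 Å long (0.16). The point at 75% of that stretch is not the path's end: its energy stands 18.6 kcal/mol above the minimum at the product end of the path. The step as a whole comes out with a reaction energy that comes to -10.1 kcal/mol in electronic energy between the minima at the two ends of the path at B3LYP-D3(BJ)/def2-SVP in the gas phase. A basis as small as def2-SVP describes oxidised sulfur poorly. On the same geometries the more reliable ωB97M-V/def2-TZVP gives this step a reaction energy of -2.7 kcal/mol.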